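`C[C:7](=[CH2:2])[CH2:4][O:1][S@:5](=O)c1cccnc1`

The reacting atoms O1, S5, C2, C7 and C4 form a ring of five atoms at the saddle point of this step: `C[C:7](=[CH2:2])[CH2:4][O:1][S@:5](=O)c1cccnc1>>C[C:7]([CH2:2][S:5](=O)(c1cccnc1)=[O:1])=[CH2:4]`. As drawn, from left to right, this step is a [2,3] rearrangement of an allyl sulfinate to an allyl sulfone. In the reactant, S5 is a stereocentre bearing a doubly bonded oxygen, a pyridyl group and O1. O1 links S5 to the methylene carbon C4, and C4 stands on C7, which bears a methyl group and a double bond to the terminal methylene carbon C2. The new bond C2-S5 forms at that terminal carbon, and C4-O1 breaks at the other end of the chain. C2-C7 drops to a single bond, while C7-C4 and O1-S5 each rise to a double bond. What is new in the product lies at S5, which now bears two doubly bonded oxygens and C2 beside the pyridyl group, and at C4, now the terminal methylene carbon of the double bond to C7. Both barriers count from the reactant at its lowest located minimum, at B3LYP-D3(BJ)/def2-SVP in the gas phase, with geometries and harmonic frequencies of that level; in this class one molecule passes through the saddle point. Zero-point energy is what a molecule's vibrations keep at absolute zero; a barrier takes in its change from starting point to saddle point. The correction of -1.3 kcal/mol carries this step's electronic barrier, 36.1 kcal/mol, to the barrier with zero-point energy, 34.8 kcal/mol. The median of the corrections over 98 counted steps of this class is -1.2 kcal/mol; between -1.5 kcal/mol and -0.9 kcal/mol lie four of five; the step told here lies inside that range. The electronic barrier of a further step, lowered by 1.2 kcal/mol, estimates the barrier with zero-point energy; the margin, 0.3 kcal/mol, was enough for at least four in five counted steps. What the median correction gives here, 34.9 kcal/mol, misses the computed 34.8 kcal/mol by 0.1 kcal/mol: inside the margin.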